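`C[C@H:3]1O[C@@:4]1(C)[N:2]=[C:5]=O`

What has to be known before a barrier can be believed? To begin with, which atoms take part. At the saddle point the reacting atoms C3, C4, N2 and C5 form a ring of four atoms, and every bond that changes lies between them.

The reactant `C[C@H:3]1O[C@@:4]1(C)[N:2]=[C:5]=O` carries an isocyanate group on C4, one of the two carbon atoms of a three-membered ring that also holds an oxygen atom. C3 is the other ring carbon, and C5 is the carbon of the isocyanate group. In the product `C[C@H:3]1O[C:4](C)=[N:2][C:5]1=O` a five-membered ring stands in its place. Reading one drawing against the other, C3-C5 forms and C4-C3 breaks. C4-N2 rises to a double bond. N2-C5 drops to a single bond. So C3 leaves C4 and ends on C5, while the oxygen atom stays bonded to both C3 and C4.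

How high is the climb through this four-atom ring? An energy needs its convention, which comes once: energies are given in electronic energy at B3LYP-D3(BJ)/def2-SVP in the gas phase, unless something else is named, and a barrier is counted from the minimum at the reactant end of the path. The optimised structures yield a 59.9 kcal/mol barrier in electronic energy above the minimum at the reactant end of the path at B3LYP-D3(BJ)/def2-SVP in the gas phase. Where does the path end? The two minima are separated by a -23.2 kcal/mol reaction energy in electronic energy between the minima at the two ends of the path at B3LYP-D3(BJ)/def2-SVP in the gas phase.

A sceptic now asks what this number owes to the level that produced it. The structures are optimised once and then kept. Every further level only evaluates the energy anew on these same structures.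

What does the dispersion term contribute? Leaving it out leads to a 60.4 kcal/mol barrier in electronic energy above the minimum at the reactant end of the path at B3LYP/def2-SVP//B3LYP-D3(BJ)/def2-SVP in the gas phase. Put as a shift, at B3LYP-D3(BJ)/def2-SVP, in electronic energy, the D3(BJ) dispersion term moves the barrier, counted from the minimum at the reactant end of the path, by 0.5 kcal/mol, which counts as about the same. The accompanying value for the whole step is a -22.9 kcal/mol reaction energy in electronic energy between the minima at the two ends of the path at B3LYP/def2-SVP//B3LYP-D3(BJ)/def2-SVP in the gas phase.

What comes out at the next level? The calculation there returns a 60.2 kcal/mol barrier in electronic energy above the minimum at the reactant end of the path at M06-2X/def2-TZVP//B3LYP-D3(BJ)/def2-SVP in the gas phase. Set against the geometry's own level, in electronic energy in the gas phase, the change from B3LYP-D3(BJ)/def2-SVP to M06-2X/def2-TZVP//B3LYP-D3(BJ)/def2-SVP moves the barrier, counted from the minimum at the reactant end of the path, by 0.3 kcal/mol, which counts as about the same. Between the ends of the path this level has a -21.7 kcal/mol reaction energy in electronic energy between the minima at the two ends of the path at M06-2X/def2-TZVP//B3LYP-D3(BJ)/def2-SVP in the gas phase.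

One level remains to be asked. It puts a -24.6 kcal/mol reaction energy in electronic energy between the minima at the two ends of the path at ωB97M-V/def2-TZVP//B3LYP-D3(BJ)/def2-SVP in the gas phase on the step and, for the climb, a 58.7 kcal/mol barrier in electronic energy above the minimum at the reactant end of the path at ωB97M-V/def2-TZVP//B3LYP-D3(BJ)/def2-SVP in the gas phase. As for the shift, in electronic energy in the gas phase, the change from B3LYP-D3(BJ)/def2-SVP to ωB97M-V/def2-TZVP//B3LYP-D3(BJ)/def2-SVP lowers the barrier, counted from the minimum at the reactant end of the path, by 1.2 kcal/mol.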